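What does the step `COC(=O)[N:4]=[N+:9]=[N-:2].COB(OC)[CH:1]=[CH2:5]>>COB(OC)[C@@H:1]1[N:2]=[N:9][N:4](C(=O)OC)[CH2:5]1` make of its two molecules, atom by atom?

The azide `COC(=O)[N:4]=[N+:9]=[N-:2]` carries a methoxycarbonyl group on N4, the nitrogen at one end of its chain of three nitrogens; N9 in the middle bears a formal positive charge, and N2 at the other end bears a formal negative charge. The alkene `COB(OC)[CH:1]=[CH2:5]` carries a dimethoxyboryl group on C1, and C5 is its methylene end. As drawn, from left to right, this step is a 1,3-dipolar cycloaddition of an azide to an alkene.

The product side is one molecule, `COB(OC)[C@@H:1]1[N:2]=[N:9][N:4](C(=O)OC)[CH2:5]1`, with a five-membered ring of three nitrogens and two carbons. Two bonds form. N4-C5 joins the nitrogen bearing the methoxycarbonyl group to the methylene end of the alkene, and N2-C1 joins the negatively charged end of the azide to the carbon bearing boron. No pair of atoms bonded on the left stands apart on the right. N4-N9 drops to a single bond. C5-C1 also drops to a single bond, and C1 and C5 are now saturated ring carbons. The formal charges on N9 and N2 are gone on the product side. In the ring, C5 lies between C1 and N4, the two atoms that bear the substituents. C1 is a stereocentre, drawn with one configuration.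

The two reaction energies told here are taken between the separate, relaxed molecules of the two sides, as the product side's energy less the reactant side's; a single level serves throughout, B3LYP-D3(BJ)/def2-SVP in the gas phase, for geometries and harmonic frequencies too; throughout this class two molecules become one; free energies are for ideal gases at 298.15 K, each species at 1 atm. The electronic reaction energy of this step, -30.3 kcal/mol, becomes -13.4 kcal/mol in free energy: the correction amounts to +16.9 kcal/mol. By itself the entropy term is +13.9 kcal/mol: of two molecules' translation and rotation only one molecule's is left in the product; the remaining +3.0 kcal/mol of the correction comes from zero-point energy and thermal enthalpy. Whatever the class, over 22,021 computed steps in which two molecules become one, the largest with 28 non-hydrogen atoms, +18.1 kcal/mol is the median correction, and from +16.1 kcal/mol to +19.7 kcal/mol lie four in five; without a class to go by, the estimate is the electronic reaction energy plus 18.1 kcal/mol, give or take 2.0 kcal/mol. The margin is too narrow for some kinds of joining, though, whose correction is only about 15 kcal/mol. Among 636 counted steps of this class the median correction is +17.5 kcal/mol; +16.6 kcal/mol to +18.5 kcal/mol holds four in five; the step told here stands inside that range. For a further step of the class: add 17.5 kcal/mol to its electronic reaction energy to obtain the one in free energy; margin 1.0 kcal/mol, as far as that range reaches from the median; what the margin covers is the correction's spread, not the error of a reaction energy. This step by the coarser rule: -12.2 kcal/mol, against -13.4 kcal/mol from the calculation, a gap of 1.2 kcal/mol, inside that rule's margin of 2.0 kcal/mol. The class's rule on this step: -30.3 kcal/mol plus 17.5 kcal/mol gives -12.8 kcal/mol, 0.6 kcal/mol from the computed -13.4 kcal/mol, inside the class's margin of 1.0 kcal/mol; the nearer estimate is the class's.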